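Notes to self on a pair that differs in one group. Amino member: `[H]/N=[C:2](\C)[C:6](=C)/[C:7](N)=[N:9]/N>>[H]/N=[C:2](\C)[N:9](N)[C:7](N)=[C:6]=C`. Methyl member: `[H]/N=[C:2](\C)[C:6](=C)/[C:7](C)=[N:9]/N>>[H]/N=[C:2](\C)[N:9](N)[C:7](C)=[C:6]=C`. Reading the drawings: C2 is an imine carbon with a methyl group on it, and it starts out bonded to C6. C6 also carries a terminal methylene as a double bond and is joined to C7. C7 is double-bonded to N9, and N9 bears an amino group. The step moves C2 across: C2-N9 forms and C6-C2 breaks. In the product C6 sits in the middle of a cumulated diene and N9 has three single bonds. The reacting atoms C2, C6, C7 and N9 close a ring of four atoms at the transition state. The varied group sits on C7, which is bonded to both C6 and N9 while keeping all of its own neighbours.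

Before any numbers, the view from the structures alone. The forecaster reasoned that N9 would act as the nucleophilic end toward C2 and would pick up positive character on the way. It argued that a lone pair on the C7 substituent should push electron density through C7 onto N9 and should spread the emerging charge over the nitrogen-carbon-nitrogen array. The forecaster thought that a methyl group could offer only weak donation. It also reasoned that the amino group would stabilise the reactant by conjugation, so that part of the benefit should cancel. The forecaster expected the amino member to have the lower barrier by a moderate margin.

Convention for the energies: barriers are counted from the minimum at the reactant end of the path; unless something else is named they are given in electronic energy, in the gas phase, at ωB97M-V/def2-TZVP//B3LYP-D3(BJ)/def2-SVP. On the direction, the blind forecast that the amino member would have the lower barrier holds: the barrier in electronic energy above the minimum at the reactant end of the path at ωB97M-V/def2-TZVP//B3LYP-D3(BJ)/def2-SVP in the gas phase for the amino member, 57.8 kcal/mol, is lower than that for the methyl member, 62.7 kcal/mol. The size of the difference between the members: the blind forecast of 4.0 kcal/mol for the gap by which the amino member would lie below the other, both barriers taken in electronic energy above the minimum at the reactant end of the path at ωB97M-V/def2-TZVP//B3LYP-D3(BJ)/def2-SVP in the gas phase, came out 0.9 kcal/mol too small, which counts as a hit. For my own bookkeeping, the barrier in electronic energy above the minimum at the reactant end of the path at ωB97M-V/def2-TZVP//B3LYP-D3(BJ)/def2-SVP in the gas phase of the amino member lies 4.9 kcal/mol below that of the methyl member.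

Now the two transition states. Definitions up front: by bond order is meant the Wiberg bond order in the IAO basis, by charge the IAO charge, at B3LYP-D3(BJ)/def2-SVP. On location along the path, the transition state is central in both members. For the bond to N9 against the bond to C6, at the transition state of the amino member, C2-N9 is further along than C6-C2, and at the transition state of the methyl member, C6-C2 is less advanced than C2-N9. Several descriptors go on one line: the two members are about the same in the mean share of their change in bond order that the two forming and breaking bonds have made, the charge on C2 and the synchronicity, all at the transition state. The atoms flanking C7 are where the members part. On the carbon side, the charge on C6 at the transition state of the amino member, -0.15 e, is more negative than that at the transition state of the methyl member, -0.11 e. On the nitrogen side, the charge on N9 at the transition state of the methyl member, 0.00 e, is more positive than that at the transition state of the amino member, -0.06 e. As for where the step ends, the reaction energy in electronic energy between the minima at the two ends of the path at ωB97M-V/def2-TZVP//B3LYP-D3(BJ)/def2-SVP in the gas phase for the amino member, 23.8 kcal/mol, is higher than that for the methyl member, 17.2 kcal/mol.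

Which charge at the transition state goes with the barrier in this pair?

In this pair the lower barrier in electronic energy above the minimum at the reactant end of the path at ωB97M-V/def2-TZVP//B3LYP-D3(BJ)/def2-SVP in the gas phase goes with the more negative charge on N9 at the transition state.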